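Student: In this fragmentation, which carbon's charge turns most negative on the way to the transition state, the alcohol carbon or the ethynyl carbon bonded to it?

Tutor: Start from the drawing.

`C#CC(=C)[CH:7]([C:8]#C)[OH:9]>>[H]/[O+:9]=[C-:7]\C(=C)C#C.C#[CH:8]`

The reactant is a secondary alcohol whose carbinol carbon holds a hydrogen, an ethynyl group and an enyne arm. It splits into acetylene and a hydroxycarbene that keeps the enyne arm. C7-H7 breaks, C7-C8 breaks, and C8-H7 forms.

The two sides are `C#CC(=C)[CH:7]([C:8]#C)[OH:9]` and then `[H]/[O+:9]=[C-:7]\C(=C)C#C` with `C#[CH:8]`. For the acetylene and the carbene, where the path ends, the product molecules lie side by side in one complex.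

Atom by atom, the IAO charge, at B3LYP-D3(BJ)/def2-SVP, in e at the reactant end of the path, then at the transition state, then at the product end: O9 -0.51, -0.35, -0.31; C7 0.09, 0.11, 0.05; H7 0.17, 0.22, 0.19; C8 -0.05, -0.26, -0.19.

C8 is the ethynyl carbon joined to the carbinol carbon, and on the way to the transition state C8 has become more negative by 0.21 e: the largest such shift among the named atoms. O9 is the hydroxyl oxygen, the neighbour of C7, and on the way to the transition state O9 has become more positive by 0.16 e: the largest such shift among the named atoms. Signs left aside, there is more charge on the named atoms at the transition state than at the reactant end of the path or at the product end.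

Bond by bond, the Wiberg order (IAO basis, at B3LYP-D3(BJ)/def2-SVP) at the reactant end of the path, the transition state, the product end: C8-H7 0.00, 0.36, 0.90; C7-H7 0.90, 0.56, 0.04; C7-C8 1.03, 0.38, 0.03; C7-O9 0.98, 1.32, 1.49.

Over the bonds that form or break (C8-H7, C7-H7 and C7-C8), and not over those that only change their order, the synchronicity at the transition state comes to 0.83; at 1 all of them would have gone through the same share of their change in bond order.

C8 is the atom at which the old bond to carbon and the new bond to hydrogen both end. The Wiberg orders of an atom's own changing bonds, summed at the reactant end of the path, then at the transition state, then at the product end: C8 (C8-H7 and C7-C8): 1.03, 0.74, 0.93, with its lowest value at the transition state.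

For the departure of acetylene from the carbinol carbon the calculation gives a barrier in electronic energy above the minimum at the reactant end of the path at ωB97M-V/def2-TZVP//B3LYP-D3(BJ)/def2-SVP in the gas phase that comes to 88.5 kcal/mol.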